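`c1cc([C:9]2(c3ccoc3)[N:8]=[N:2][CH2:6][S:3]2)co1`

Two furyl groups sit on C9, each bonded through a ring carbon one atom removed from the ring oxygen, and S3 and N8 complete the four substituents of that carbon in the reaction as drawn: `c1cc([C:9]2(c3ccoc3)[N:8]=[N:2][CH2:6][S:3]2)co1>>c1cc([C-:9](c2ccoc2)[S+:3]=[CH2:6])co1.[N:8]#[N:2]`. As drawn, from left to right, this step is a loss of dinitrogen from a 2,5-dihydro-1,3,4-thiadiazole to a reactive thiocarbonyl ylide, which goes on to a thiirane in the Barton-Kellogg olefination. The reactant is a five-membered ring of C9, N8, N2, C6 and S3, in which N8 and N2 share a double bond. C6 is a methylene carbon with two hydrogens, bonded to N2 on one side and to S3 on the other. On the product side stand two molecules: dinitrogen, which holds N2 and N8, and the ylide, which holds C9, S3, C6 and the furyl groups. Two bonds break, C6-N2 and N8-C9. Neither nitrogen keeps a bond to carbon in the products, and the ring opens to a chain of C9, S3 and C6. C6-S3 rises to a double bond, which leaves C6 as a methylene end. N2-N8 rises to a triple bond. C9 has three neighbours in the ylide, the two furyl groups and S3, and bears a formal negative charge, while S3 bears a formal positive charge. The reactant is drawn with no formal charges. The level is B3LYP-D3(BJ)/def2-SVP throughout, and the kind of energy is electronic; the structures are the gas-phase ones throughout, and a solvent model is laid on them in single-point calculations; every barrier is taken from the reactant at its lowest located minimum. From a conductor-like polarizable continuum model of acetonitrile to the SMD (solvation model based on density) continuum model of acetonitrile this step's barrier goes from 21.8 kcal/mol to 22.7 kcal/mol: a change of +0.9 kcal/mol. Among the steps counted for the class, 33 in all, the barrier shifts by a median of +0.9 kcal/mol, in eight of ten steps by +0.4 kcal/mol to +1.2 kcal/mol; this step is one of the counted; it lies within that span. Should a further step of the class come up, the estimate of the barrier in the SMD model of acetonitrile is the value in the conductor-like model of acetonitrile plus 0.9 kcal/mol; that estimate has a margin of 0.5 kcal/mol, the farthest that the span runs from its median; that margin is on the change of model alone; with 0.5 kcal/mol of margin on 0.9 kcal/mol, eight cases of ten share the sign of the shift, while its size runs from +0.4 kcal/mol to +1.2 kcal/mol. For the step at hand, 21.8 kcal/mol plus 0.9 kcal/mol gives 22.7 kcal/mol, the very value computed in the SMD model of acetonitrile, to the tenth; with nothing added the gap would be 0.9 kcal/mol.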